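Question: in the elimination drawn below, is it the selenium atom of the selenoxide group whose charge changes most toward negative on the way to the transition state?

`CC(=O)O[CH2:1][CH2:7][Se@:9](C)=[O:2]>>CC(=O)O[CH:1]=[CH2:7].C[Se:9][OH:2]`

Answer. The reactant `CC(=O)O[CH2:1][CH2:7][Se@:9](C)=[O:2]` is an acetate ester whose two-carbon chain ends in a methyl selenoxide group. The products are the vinyl ester `CC(=O)O[CH:1]=[CH2:7]` and the selenenic acid `C[Se:9][OH:2]`. As drawn, H1-O2 forms, while H1-C1 and C7-Se9 break, and the reacting atoms make up a ring of five atoms at the transition state. For the vinyl ester and the selenenic acid, at the product end of the path the product molecules lie side by side in one complex.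

Atom by atom, the IAO charge, at B3LYP-D3(BJ)/def2-SVP, in e at the reactant end of the path, then at the transition state, then at the product end: H1 0.15, 0.23, 0.34; C1 -0.04, -0.11, 0.06; C7 -0.42, -0.30, -0.35; Se9 1.09, 0.73, 0.37; O2 -0.88, -0.71, -0.67.

Se9 is the selenium atom, bonded to its methyl group, to the chain methylene C7 and to the oxide oxygen; on the way to the transition state Se9 has become more negative by 0.36 e: the largest such shift among the named atoms. O2 is that oxide oxygen, attached to selenium alone in the reactant and bearing the former H1 in the selenenic acid; the largest shift toward positive charge among the named atoms on the way to the transition state is O2's: 0.17 e. By the transition state about half of the shift in charge on the named atoms has taken place.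

Again reactant end, transition state, product end of the path: the Wiberg orders (IAO basis, at B3LYP-D3(BJ)/def2-SVP) of the bonds that change: H1-O2 0.01, 0.42, 0.85; H1-C1 0.93, 0.48, 0.01; C7-Se9 0.84, 0.49, 0.00; C1-C7 1.02, 1.31, 1.88; Se9-O2 1.21, 1.08, 0.89.

A synchronicity of 1 would mean that the bonds that form or break (H1-O2, H1-C1 and C7-Se9) have all gone through the same share of their change in bond order at the transition state; it is 0.94, and the bonds that only change their order are not counted in it. Reactant end of the path, transition state, product end: in that order, the sum of the Wiberg orders of the changing bonds that end at one atom: Se9 (C7-Se9 and Se9-O2): 2.05, 1.57, 0.89, the transition state's neither the lowest nor the highest of the three by as much as 0.10; O2 (H1-O2 and Se9-O2): 1.22, 1.50, 1.74, the transition state's neither the lowest nor the highest of the three by as much as 0.10.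

For this transfer of H1 from the carbon next to the ester oxygen to the oxide oxygen, the calculation gives a barrier in electronic energy above the reactant at its lowest located minimum at ωB97M-V/def2-TZVP//B3LYP-D3(BJ)/def2-SVP in the gas phase that comes to 31.5 kcal/mol.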